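What sits on the reacting atoms? In `[CH2:8]=[S+:6][O-:3]` the methylene end C8 is double-bonded to S6, which carries a positive formal charge and is joined to O3, which carries a negative one. In `[CH2:9]=[CH:2]OC` the methoxy group sits on C2, and C9 is the bare methylene end of the double bond. The new bonds are C8-C9 and O3-C2. C8-S6 drops to a single bond, and C9-C2 drops to a single bond. The product `CO[C@H:2]1[CH2:9][CH2:8][S:6][O:3]1` is a ring of five atoms, with the methoxy group on the ring carbon next to O3.

What should this cost, and what should it release? The forecaster judged that an electron-rich alkene would meet a fairly reactive dipole across a modest energy gap. It expected a barrier clearly lower than for an unactivated alkene. It reasoned that an electronic energy would leave the entropic cost out. The forecaster reasoned that two strong sigma bonds would replace the carbon-carbon pi bond and the polarized pi system of the three-atom unit. It thought the weak sulfur-oxygen single bond in the ring would offset this gain only in part. It concluded that the cycloaddition would run strongly downhill.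

How high is the saddle point? From here on, energies are given in electronic energy at ωB97M-V/def2-TZVP//B3LYP-D3(BJ)/def2-SVP in the gas phase, unless something else is named, and a barrier is counted from the separated molecules. The step has a barrier in electronic energy above the separated molecules at ωB97M-V/def2-TZVP//B3LYP-D3(BJ)/def2-SVP in the gas phase that comes to 14.4 kcal/mol. The blind forecast of 14.0 kcal/mol for the barrier in electronic energy above the separated molecules at ωB97M-V/def2-TZVP//B3LYP-D3(BJ)/def2-SVP in the gas phase was 0.4 kcal/mol too low, which counts as a hit.

And the two ends of the step? Between them lies a reaction energy of -41.0 kcal/mol in electronic energy between the separate, relaxed molecules of the two sides at ωB97M-V/def2-TZVP//B3LYP-D3(BJ)/def2-SVP in the gas phase. The blind forecast of -38.0 kcal/mol for the reaction energy in electronic energy between the separate, relaxed molecules of the two sides at ωB97M-V/def2-TZVP//B3LYP-D3(BJ)/def2-SVP in the gas phase was 3.0 kcal/mol too high.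

Which kind of energy is meant? Zero-point energy comes first and brings a barrier in electronic energy with zero-point energy above the separated molecules at ωB97M-V/def2-TZVP//B3LYP-D3(BJ)/def2-SVP in the gas phase that comes to 16.0 kcal/mol. The enthalpy of activation is the heat needed to take the starting point to the saddle point at constant pressure, with vibrational and thermal energy included. In these terms the step shows a barrier in enthalpy above the separated molecules at ωB97M-V/def2-TZVP//B3LYP-D3(BJ)/def2-SVP in the gas phase that comes to 15.3 kcal/mol. Free energy gives a barrier in free energy (harmonic, 1 atm) above the separated molecules at ωB97M-V/def2-TZVP//B3LYP-D3(BJ)/def2-SVP in the gas phase that comes to 28.2 kcal/mol. Next comes a barrier in free energy (low modes after Grimme, 1 atm) above the separated molecules at ωB97M-V/def2-TZVP//B3LYP-D3(BJ)/def2-SVP in the gas phase that comes to 28.3 kcal/mol. The standard state is the final choice, and it brings a barrier in free energy (low modes after Grimme, 1 M) above the separated molecules at ωB97M-V/def2-TZVP//B3LYP-D3(BJ)/def2-SVP in the gas phase that comes to 26.4 kcal/mol.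

From where is the climb counted? From the other starting point the step has a barrier in electronic energy above the complex of the two partners at ωB97M-V/def2-TZVP//B3LYP-D3(BJ)/def2-SVP in the gas phase that comes to 17.4 kcal/mol. On the same zero stands a barrier in free energy (low modes after Grimme, 1 M) above the complex of the two partners at ωB97M-V/def2-TZVP//B3LYP-D3(BJ)/def2-SVP in the gas phase that comes to 20.0 kcal/mol.

How far apart do the two zeros lie? Counted from the complex of the two partners the barrier in electronic energy at B3LYP-D3(BJ)/def2-SVP in the gas phase is 6.2 kcal/mol higher than counted from the separated molecules. The depth of the complex is no sharp number here: in a double-zeta basis close partners borrow each other's basis functions, and that lowers both the complex and the transition state by a few kcal/mol against the separated molecules.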